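Can you take me through this step, `CC(=O)c1ccc(-c2ccc[c:5]([N+:8]#[C-:2])c2)cc1>>CC(=O)c1ccc(-c2ccc[c:5]([C:2]#[N:8])c2)cc1`, from the structures to its barrier?

Gladly, and we begin with the drawing, looking at what sits on the reacting atoms. The molecule has two six-membered benzene rings joined by a single bond. One ring carries an acetyl group para to that link. The other ring carries the group that interests us, meta to the same link.

Now look closely at that group. C5 is the ring carbon that bears it, and both ring neighbours of C5 carry a hydrogen. On the left of the arrow the group is an isocyano group, attached through nitrogen: N8 is bonded to C5, and C2 is the outer end, bonded to N8 alone. N8 has a formal plus charge, C2 has a formal minus charge, and a triple bond joins them.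

Next, read the right side of the arrow the same way. N8 and C2 are still joined by a triple bond, but the formal charges are gone. C2 is now the atom on the ring, and N8 is the outer end. That makes the group a cyano group, attached through carbon.

Count the atoms on both sides and you find the same set, so this is an isomerisation. The acetyl group, the link between the rings and the ring hydrogens are drawn identically on both sides. The whole change is confined to the attachment of one small group, which turns end for end on its ring carbon. One new bond appears, C5-C2 forms, and one bond is lost, C5-N8 breaks.

So what remains is the saddle point between these two structures and the height of its barrier.

No structure was relaxed in a solvent: each number there rests on single points at the gas-phase geometries and is set against the gas phase; energies are electronic, at B3LYP-D3(BJ)/def2-SVP, the barrier counted from the minimum at the reactant end of the path; 0.5 kcal/mol or less counts as about the same. The calculation finds a barrier of 42.2 kcal/mol in the gas phase. With the conductor-like model, acetonitrile raises the barrier by 0.2 kcal/mol; toluene raises it by 0.1 kcal/mol: both count as about the same as in the gas phase. With SMD, acetonitrile lowers the barrier by 0.5 kcal/mol; toluene lowers it by 0.3 kcal/mol: both count as about the same as in the gas phase. For acetonitrile SMD leaves the barrier 0.7 kcal/mol below the conductor-like model's, the larger of the two gaps between the models. Charges are IAO charges. The labelled atoms are C5, the ring carbon bearing the group, N8, the nitrogen of the group, and C2, the carbon of the group; at them C5-C2 forms and C5-N8 breaks. Signs aside, the labelled atoms bear about as much charge at the transition state as at the reactant end of the path. Take 100 steps computed alike whose labelled atoms bear about as much charge, signs aside, at the transition state: acetonitrile in the conductor-like model lowers the barrier in 48 of them, leaves it about the same in 35 and raises it in 17; this step is among the 35 with about the same barrier; in SMD acetonitrile leaves this step's barrier about the same.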